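`C[C:1]1=[N+:6]([O-:7])CCC1.CS[C:2]#[C:3]C`

The reacting carbon C1 of the nitrone carries a methyl group and belongs to a five-membered ring that also contains N6, which bears a formal positive charge and the negatively charged oxygen O7. In the alkyne, C2 carries a methylthio group and C3 carries a methyl group. The step as drawn is `C[C:1]1=[N+:6]([O-:7])CCC1.CS[C:2]#[C:3]C>>CS[C:2]1=[C:3](C)[C@:1]2(C)CCC[N:6]2[O:7]1`. The step drawn here, read from left to right, is a 1,3-dipolar cycloaddition of a nitrone to an alkyne.

Two bonds form, C1-C3 and O7-C2, and C1-N6 drops to a single bond. The reacting atoms form a ring of five atoms at the transition state. In the product, C2 and C3 remain joined by a double bond. Two questions are open. How high is the barrier of this step, and what becomes of that figure as the kind of energy quoted for the one saddle point changes?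

Unless something else is named, an energy here is an electronic energy at ωB97M-V/def2-TZVP on geometries from B3LYP-D3(BJ)/def2-SVP in the gas phase, and a barrier is counted from the separated molecules. The calculation finds a barrier in electronic energy above the separated molecules at ωB97M-V/def2-TZVP//B3LYP-D3(BJ)/def2-SVP in the gas phase that comes to 14.9 kcal/mol. This bare figure is the reference for each kind of energy that comes next.

Zero-point energy is the vibrational energy that a molecule retains even at absolute zero. With this term included, the step has a barrier in electronic energy with zero-point energy above the separated molecules at ωB97M-V/def2-TZVP//B3LYP-D3(BJ)/def2-SVP in the gas phase that comes to 16.3 kcal/mol. Seen as a shift, going from electronic energy to electronic energy with zero-point energy at B3LYP-D3(BJ)/def2-SVP in the gas phase raises the barrier, counted from the separated molecules, by 1.4 kcal/mol.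

Enthalpy is the next kind, and here the step shows a barrier in enthalpy above the separated molecules at ωB97M-V/def2-TZVP//B3LYP-D3(BJ)/def2-SVP in the gas phase that comes to 15.5 kcal/mol. Again as a shift, going from electronic energy to enthalpy at B3LYP-D3(BJ)/def2-SVP in the gas phase moves the barrier, counted from the separated molecules, by 0.6 kcal/mol, which counts as about the same.

The harmonic treatment of free energy brings a barrier in free energy (harmonic, 1 atm) above the separated molecules at ωB97M-V/def2-TZVP//B3LYP-D3(BJ)/def2-SVP in the gas phase that comes to 30.6 kcal/mol. Going from electronic energy to free energy (harmonic, 1 atm) at B3LYP-D3(BJ)/def2-SVP in the gas phase raises the barrier, counted from the separated molecules, by 15.7 kcal/mol. Treating the low modes after Grimme gives a barrier in free energy (low modes after Grimme, 1 atm) above the separated molecules at ωB97M-V/def2-TZVP//B3LYP-D3(BJ)/def2-SVP in the gas phase that comes to 30.6 kcal/mol.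

The standard state is the remaining choice. In the harmonic treatment, the molar convention gives a barrier in free energy (harmonic, 1 M) above the separated molecules at ωB97M-V/def2-TZVP//B3LYP-D3(BJ)/def2-SVP in the gas phase that comes to 28.7 kcal/mol. Going from electronic energy to free energy (harmonic, 1 M) at B3LYP-D3(BJ)/def2-SVP in the gas phase raises the barrier, counted from the separated molecules, by 13.8 kcal/mol. With the low modes after Grimme, the same convention gives a barrier in free energy (low modes after Grimme, 1 M) above the separated molecules at ωB97M-V/def2-TZVP//B3LYP-D3(BJ)/def2-SVP in the gas phase that comes to 28.7 kcal/mol.

Where does the step lead? The product is `CS[C:2]1=[C:3](C)[C@:1]2(C)CCC[N:6]2[O:7]1`, with a new five-membered ring made up of C1, C3, C2, O7 and N6. The step has a reaction energy of -37.9 kcal/mol in electronic energy between the minima at the two ends of the path at ωB97M-V/def2-TZVP//B3LYP-D3(BJ)/def2-SVP in the gas phase. The path has a reaction energy of -32.0 kcal/mol in electronic energy between the minima at the two ends of the path at B3LYP-D3(BJ)/def2-SVP in the gas phase.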